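`C/[N:4]=[N:7]/[N:5](C)[C:3](=O)O`

Two bonds are the business of this step, C3-N7 and N5-C3, and you read them off this reaction: `C/[N:4]=[N:7]/[N:5](C)[C:3](=O)O>>C/[N:4]=[N+:7](\[C:3](=O)O)[N-:5]C`. The steps of one class all share one pattern of changing bonds between the same elements; in this step a carbon-nitrogen bond forms and a carbon-nitrogen bond breaks; the members are steps that start from one molecule, taken from two public data sets and computed anew. Membership goes by the changing bonds and by which of them share an atom, not by what else the molecule bears; the largest member has 9 non-hydrogen atoms.

What has to happen to those two bonds? C3-N7 has to form and N5-C3 has to break. And what are you looking at on the left? An open chain of three nitrogens, N4, N7 and N5, with no ring and no formal charge anywhere. N4 carries a methyl group and is doubly bonded to N7, the middle nitrogen, which has no substituent beyond its two nitrogen neighbours. N5, at the other end of the chain, carries a second methyl group and a carboxyl group, attached through its carbon, C3, which bears a doubly bonded oxygen and a hydroxyl group. Where does that carboxyl group end up? On N7, the neighbouring nitrogen of the chain. What is new in the product? The new C3-N7 bond gives N7 three neighbours and a formal positive charge, while N5 is left with its methyl group and its link to N7, and it carries a formal negative charge.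

The two barriers told here count from the minimum at the reactant end of the path; in this class one molecule passes through the saddle point; all at B3LYP-D3(BJ)/def2-SVP in the gas phase, the geometries and harmonic frequencies too. The energy that vibrations keep at absolute zero, the zero-point energy, differs between starting point and saddle point: that difference is added to the electronic barrier. With zero-point energy the barrier of this step reads 59.1 kcal/mol, in electronic energy 61.3 kcal/mol: they differ by the correction, -2.2 kcal/mol. In the 49 steps counted for this class the median correction is -2.2 kcal/mol, four in five from -3.1 kcal/mol to -1.4 kcal/mol; this step's correction lies inside that range. To estimate a further step of this class, take 2.2 kcal/mol off its electronic barrier and expect to be within 0.9 kcal/mol, as for at least four in five counted steps. Here: 59.1 kcal/mol with the median correction, 59.1 kcal/mol by the calculation: 0.0 kcal/mol apart, inside the margin.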